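A: Read the bonds off `C[CH2:8][S:6][S@@:1](c1c(F)c(F)c(F)c(F)c1F)=[O:9]>>C[CH:8]=[S:6].Fc1c(F)c(F)c([S:1][OH:9])c(F)c1F`: H8-O9 forms, and H8-C8 and S6-S1 break. C8-S6 rises to a double bond, and S1-O9 drops to a single bond.

B: H8 passes from C8 to O9, then. Which atoms make up the ring at the saddle point?

A: H8, C8, S6, S1 and O9, a ring of five atoms. The step drawn here, read from left to right, is a syn elimination of a thiosulfinate over five centres, giving a thiocarbonyl compound and a sulfenic acid.

B: How high is that saddle point? And does one number serve once the kind of energy, the level and the medium change?

A: Fix the terms first: energies are given in electronic energy at ωB97M-V/def2-TZVP//B3LYP-D3(BJ)/def2-SVP in the gas phase and a barrier is counted from the reactant at its lowest located minimum, unless something else is named. For this step the calculation finds a barrier that comes to 26.2 kcal/mol above the reactant at its lowest located minimum, in electronic energy at ωB97M-V/def2-TZVP//B3LYP-D3(BJ)/def2-SVP in the gas phase.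

B: Start with the kind of energy. Where does the barrier stand with zero-point energy?

A: The step then has a barrier that comes to 22.5 kcal/mol above the reactant at its lowest located minimum, in electronic energy with zero-point energy at ωB97M-V/def2-TZVP//B3LYP-D3(BJ)/def2-SVP in the gas phase.

B: And enthalpy?

A: Here the step has a barrier that comes to 22.2 kcal/mol above the reactant at its lowest located minimum, in enthalpy at ωB97M-V/def2-TZVP//B3LYP-D3(BJ)/def2-SVP in the gas phase.

B: Free energy next, with the harmonic treatment?

A: That treatment leaves a barrier that comes to 23.4 kcal/mol above the reactant at its lowest located minimum, in free energy (harmonic, 1 atm) at ωB97M-V/def2-TZVP//B3LYP-D3(BJ)/def2-SVP in the gas phase. Treating the low modes after Grimme, the step shows a barrier that comes to 22.9 kcal/mol above the reactant at its lowest located minimum, in free energy (low modes after Grimme, 1 atm) at ωB97M-V/def2-TZVP//B3LYP-D3(BJ)/def2-SVP in the gas phase.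

B: What of the standard state?

A: A standard state is the reference pressure or concentration of each species to which a free energy is referred. Quoted per concentration, the harmonic treatment gives a barrier that comes to 23.4 kcal/mol above the reactant at its lowest located minimum, in free energy (harmonic, 1 M) at ωB97M-V/def2-TZVP//B3LYP-D3(BJ)/def2-SVP in the gas phase. The treatment after Grimme, quoted the same way, gives a barrier that comes to 22.9 kcal/mol above the reactant at its lowest located minimum, in free energy (low modes after Grimme, 1 M) at ωB97M-V/def2-TZVP//B3LYP-D3(BJ)/def2-SVP in the gas phase.

B: Now the level, with the geometries held. What does each give?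

A: Keeping the structures of the saddle point and of the minima on both sides as B3LYP-D3(BJ)/def2-SVP gave them, the barrier in electronic energy above the reactant at its lowest located minimum in the gas phase is 15.5 kcal/mol at B3LYP-D3(BJ)/def2-SVP, 18.8 kcal/mol at B3LYP/6-31G(d), 23.4 kcal/mol at PBE0-D3(BJ)/def2-TZVP, 18.8 kcal/mol at ωB97X-D/def2-SVP and 26.2 kcal/mol at ωB97M-V/def2-TZVP.

B: And against the geometry's own level?

A: In the first comparison, set against B3LYP-D3(BJ)/def2-SVP, PBE0-D3(BJ)/def2-TZVP//B3LYP-D3(BJ)/def2-SVP raises the barrier, counted from the reactant at its lowest located minimum, by 7.9 kcal/mol; both barriers are in electronic energy in the gas phase. In the second, set against B3LYP-D3(BJ)/def2-SVP, B3LYP/6-31G(d)//B3LYP-D3(BJ)/def2-SVP raises the barrier, counted from the reactant at its lowest located minimum, by 3.3 kcal/mol; both barriers are in electronic energy in the gas phase. In the third, set against B3LYP-D3(BJ)/def2-SVP, ωB97X-D/def2-SVP//B3LYP-D3(BJ)/def2-SVP raises the barrier, counted from the reactant at its lowest located minimum, by 3.3 kcal/mol; both barriers are in electronic energy in the gas phase.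

B: Solvent last. What do the continuum models do?

A: There are four cases. In the first, going from the gas phase to a conductor-like polarizable continuum model of acetonitrile at B3LYP-D3(BJ)/def2-SVP, in electronic energy, raises the barrier, counted from the reactant at its lowest located minimum, by 1.2 kcal/mol. In the second, going from the gas phase to the SMD (solvation model based on density) continuum model of acetonitrile at B3LYP-D3(BJ)/def2-SVP, in electronic energy, moves the barrier, counted from the reactant at its lowest located minimum, by 0.8 kcal/mol: the two values count as about the same. In the third, going from the gas phase to a conductor-like polarizable continuum model of toluene at B3LYP-D3(BJ)/def2-SVP, in electronic energy, moves the barrier, counted from the reactant at its lowest located minimum, by 0.7 kcal/mol: the two values count as about the same. In the fourth, going from the gas phase to the SMD (solvation model based on density) continuum model of toluene at B3LYP-D3(BJ)/def2-SVP, in electronic energy, moves the barrier, counted from the reactant at its lowest located minimum, by 0.1 kcal/mol: the two values count as about the same.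

B: And where does the step lead?

A: The path has a reaction energy that comes to 3.5 kcal/mol between the minima at the two ends of the path, in electronic energy at B3LYP-D3(BJ)/def2-SVP in the gas phase. It also has a reaction energy that comes to 10.9 kcal/mol between the minima at the two ends of the path, in electronic energy at ωB97M-V/def2-TZVP//B3LYP-D3(BJ)/def2-SVP in the gas phase.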